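Look at the step on the board: `CC(=O)OCC[S:4]C.C1CC1[CH2:6][Br:7]>>CC(=O)OCC[S@@+:4](C)[CH2:6]C1CC1.[Br-:7]`. The forecaster thought of the sulfur as a soft, moderately good nucleophile. It reasoned that the ester group two carbons away would only dull that sulfur slightly.

The step drawn here, read from left to right, is a bimolecular alkylation of a sulfide by an alkyl halide to a sulfonium salt. Partner A is `C[S:4]CCOC(C)=O`, which bears S4, and partner B is `[Br:7][CH2:6]C1CC1`, which bears C6 and Br7.

Now read the drawings with me. S4 carries a methyl group and a chain that ends in the ester group. Partner B carries a three-membered carbon ring. The methylene carbon C6 joins that ring to Br7. You can see at once what has to change: S4-C6 forms and C6-Br7 breaks.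

So how hard should that be? The forecaster reasoned that a primary carbon should leave the backside approach open. It expected the cyclopropyl group to stabilise a developing electron-poor centre. It expected this bromide to react somewhat faster than a plain primary bromide. Bromide should be a good leaving group. The polar medium should help to separate the charge that develops between two neutral partners. The forecaster inferred a figure for the barrier from these points.

And what would the transition state look like? The forecaster pictured C6-Br7 stretched and S4-C6 forming at a similar distance. It judged that the two partial bonds would have comparable extension. The forecaster concluded that the transition state would be central.

Now open the calculation, and begin with the saddle point itself. The optimised structure has a single imaginary frequency of 233i cm-1, and along the path the bonds change in one stage. What moves in that mode? S4-C6 makes up 55% of the stretching of the two forming and breaking bonds in the imaginary mode, and C6-Br7 makes up 45% of the stretching of the two forming and breaking bonds in the imaginary mode.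

Take the lengths one bond at a time. On the forming side, the path ends with S4-C6 measuring 1.85 Å at the product end of the path, and the optimised structure has S4-C6 measuring 2.66 Å at the transition state. The forecast of 2.40 Å for S4-C6 was 0.26 Å too short.

Turn to the breaking side, where you find C6-Br7 measuring 2.01 Å at the reactant end of the path and C6-Br7 measuring 2.67 Å at the transition state. The forecast of 2.45 Å for C6-Br7 was 0.22 Å too short.

How high is the climb? The level is ωB97M-V/def2-TZVP//B3LYP-D3(BJ)/ma-def2-SVP (with p functions on hydrogen) in a conductor-like polarizable continuum model of acetonitrile and the energies are given in electronic energy, unless something else is named; a barrier is counted from the separated molecules; the geometries were optimised in that medium too. The step as a whole comes to a reaction energy of -5.6 kcal/mol in electronic energy between the separate, relaxed molecules of the two sides at ωB97M-V/def2-TZVP//B3LYP-D3(BJ)/ma-def2-SVP (with p functions on hydrogen) in a conductor-like polarizable continuum model of acetonitrile. For the climb, the calculation offers a barrier in electronic energy above the separated molecules at B3LYP-D3(BJ)/ma-def2-SVP (with p functions on hydrogen) in a conductor-like polarizable continuum model of acetonitrile that comes to 7.8 kcal/mol. What is that figure made of? Pull the two partners apart, each in its transition-state shape, and look at the parts. The 1.5 kcal/mol of electronic energy to distort partner A, the 17.3 kcal/mol of electronic energy to distort partner B and the electronic interaction energy of -11.0 kcal/mol between them add up to the barrier of 7.8 kcal/mol in electronic energy above the separated molecules at B3LYP-D3(BJ)/ma-def2-SVP (with p functions on hydrogen) in a conductor-like polarizable continuum model of acetonitrile. The other figure for the climb is a barrier in electronic energy above the separated molecules at ωB97M-V/def2-TZVP//B3LYP-D3(BJ)/ma-def2-SVP (with p functions on hydrogen) in a conductor-like polarizable continuum model of acetonitrile that comes to 15.4 kcal/mol. The blind forecast of 21.0 kcal/mol for the barrier in electronic energy above the separated molecules at ωB97M-V/def2-TZVP//B3LYP-D3(BJ)/ma-def2-SVP (with p functions on hydrogen) in a conductor-like polarizable continuum model of acetonitrile was 5.6 kcal/mol too high.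

Now the orbitals. The gap from the HOMO of partner A to the LUMO of partner B at B3LYP-D3(BJ)/ma-def2-SVP (with p functions on hydrogen), 5.7 eV, is smaller than the gap from the HOMO of partner B to the LUMO of partner A at B3LYP-D3(BJ)/ma-def2-SVP (with p functions on hydrogen), 7.3 eV.

And the charge? The charges are IAO charges and the bond orders are of Wiberg's kind, in the IAO basis, at B3LYP-D3(BJ)/ma-def2-SVP (with p functions on hydrogen). Partner A has given up 0.21 e of charge at the transition state, and partner B has taken up 0.21 e of charge at the transition state. Go through the three reacting atoms in turn. On the nucleophilic end you read 0.03 e on S4 at the reactant end of the path and 0.20 e on S4 at the transition state. The carbon in the middle has -0.23 e on C6 at the reactant end of the path and -0.09 e on C6 at the transition state. Then come -0.17 e on Br7 at the reactant end of the path and -0.70 e on Br7 at the transition state.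

How far have the two bonds come? The calculation has an S4-C6 bond order of 0.28 and a C6-Br7 bond order of 0.36. S4-C6 stands at 30% of its change in bond order, and C6-Br7 stands at 63% of its change in bond order. C6-Br7 is further along than S4-C6 at the transition state. The two forming and breaking bonds have made 46% of their change in bond order on average at the transition state. The blind forecast that the transition state would be central holds: this is a central transition state.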